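`C[C:6]1=[CH:3][C@@H:9](c2ccncc2)[O:1]1>>C[C:6](/[CH:3]=[CH:9]/c1ccncc1)=[O:1]`

`C[C:6]1=[CH:3][C@H:9](Cl)[O:1]1>>C[C:6](/[CH:3]=[CH:9]/Cl)=[O:1]`

The two reactions shown share their class: either one, taken from left to right as drawn, is a four-electron ring opening of a 2H-oxete.

The 4-pyridyl member and the chloro member share one four-membered ring on the left-hand side: its atoms run O1, C6, C3, C9, and the O1-C9 bond closes it. In both members C6 carries a methyl group, C6-C3 is the ring's double bond, and C9 is the saturated ring carbon, bearing a hydrogen and the group that varies. On the right-hand side of each stands an open chain, a methyl ketone in which C3 and C9 are joined by a trans double bond. The bond changes are the same in both members. O1-C9 breaks, and the ring is gone. O1-C6 rises to a double bond, C3-C9 rises to a double bond, and C6-C3 drops to a single bond. The one group changed is the substituent on C9: a 4-pyridyl group in the 4-pyridyl member, a chlorine atom in the chloro member. On the left-hand side this group sits on C9, an atom of the O1-C9 bond that breaks. On the right-hand side it sits on the same atom, an end of the C3-C9 double bond.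

Reactants and products keep the structures optimised at B3LYP-D3(BJ)/def2-SVP, at whichever level their energy is computed; lower means more negative or less positive, and a lower member is named only where the two differ by more than 1.0 kcal/mol; right-hand side less left-hand side, taken between the reactant and the product, each at its lowest located minimum: that is either member's reaction energy; the reaction energies compared are electronic ones, for the gas phase. For the reaction energy at B3LYP/def2-SVP the calculation returns -30.7 kcal/mol for the 4-pyridyl member and -27.5 kcal/mol for the chloro member: a difference of 3.2 kcal/mol, and the 4-pyridyl member lies lower. At B3LYP-D3(BJ)/def2-SVP the 4-pyridyl member shows a reaction energy of -30.8 kcal/mol, the chloro member one of -27.9 kcal/mol, so that the 4-pyridyl member lies 2.9 kcal/mol lower. The difference, the chloro member's reaction energy less the 4-pyridyl member's, is what a formal exchange would cost or give: the chloro member's reaction forwards together with the 4-pyridyl member's backwards. The step from B3LYP/def2-SVP to B3LYP-D3(BJ)/def2-SVP changes the reaction energy of the 4-pyridyl member by -0.1 kcal/mol and that of the chloro member by -0.4 kcal/mol; with its sign, the difference is +3.2 kcal/mol before and +2.9 kcal/mol after the change, 0.3 kcal/mol apart. The count for this class covers 368 pairs built from 264 reactions: this change of level shifts a reaction energy by 0.6 kcal/mol and the difference within a pair by 0.3 kcal/mol, median sizes; in eight pairs out of ten the difference changes by at most 0.6 kcal/mol; of 310 pairs with a lower member at B3LYP/def2-SVP, that member is still the lower at B3LYP-D3(BJ)/def2-SVP in 297, the other one in none, and the call is too close in 13; this pair is part of that count. For a pair of the class that was not counted, the difference at B3LYP/def2-SVP serves as the estimate at B3LYP-D3(BJ)/def2-SVP, to within 0.6 kcal/mol eight times out of ten; the lower member stays the lower in 297 of 310 pairs that can be ranked; for a single reaction energy the median shift is 0.6 kcal/mol, two times the difference's 0.3 kcal/mol or more; the counts compare one setting with the other and give no verdict on either level. The rule, applied to this pair, misses by 0.3 kcal/mol, within the 0.6 kcal/mol allowed; and the 4-pyridyl member keeps the lower reaction energy from B3LYP/def2-SVP to B3LYP-D3(BJ)/def2-SVP.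

How often such an estimate holds was counted on some computed cases of the class; for further cases it may hold less often.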